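`[N-:2]=[N+:4]=[O:7].C[C:9]#[C:1]c1ccccc1F`

Bonds to be made: O7-C9 and N2-C1, in `[N-:2]=[N+:4]=[O:7].C[C:9]#[C:1]c1ccccc1F>>C[c:9]1[o:7][n:4][n:2][c:1]1-c1ccccc1F`. Nothing is drawn as breaking outright. O7-N4, N4-N2 and C9-C1 stand on both sides of the arrow, and all of these atoms end up in the same ring. The step drawn here, read from left to right, is a 1,3-dipolar cycloaddition of nitrous oxide to an alkyne.

Take the partners one at a time. `[N-:2]=[N+:4]=[O:7]` is a chain of three atoms: N4 sits in the middle with a formal positive charge, bonded to N2, which carries the formal negative charge, and to O7, which carries none. In `C[C:9]#[C:1]c1ccccc1F` the triple bond joins C9 to C1. C9 carries the methyl group. C1 carries the phenyl ring, and that ring has its fluorine on the carbon next to the one attached to C1. The methyl group and the phenyl ring stay on their carbons on both sides of the arrow.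

The product `C[c:9]1[o:7][n:4][n:2][c:1]1-c1ccccc1F` is a five-membered ring with no formal charges. Going round it, O7 is bonded to N4, N4 to N2, N2 to C1, C1 to C9 and C9 back to O7. So each end of the three-atom chain picks up one alkyne carbon: O7 takes C9, N2 takes C1. The methyl group ends up on the ring carbon bonded to O7, the phenyl ring on the ring carbon bonded to N2.

Two conventions now. What follows is electronic energy at B3LYP-D3(BJ)/def2-SVP in the gas phase, with each barrier counted from the complex of the two partners, wherever nothing else is named. Bond orders are Wiberg bond orders in the IAO basis.

The atoms to watch are O7 with C9 and N2 with C1. How far apart do they stand on the climb? At 26% of the stretch of the path in which the bonds change, the electronic energy at B3LYP-D3(BJ)/def2-SVP in the gas phase is 30.1 kcal/mol above the complex of the two partners, with O7-C9 at 2.17 Å (bond order 0.21), N2-C1 at 2.15 Å (0.26).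

Where does the transition state lie? 33% of the stretch of the path in which the bonds change lies before the transition state.

How far have the two forming bonds come there? The two forming bonds have made 27% of their change in bond order at the transition state, on average: by that measure (under 40% early, over 60% late) it is early; where it lies on the way, in per cent of the stretch, is another measure.

How high is the transition state? The calculation gives a 30.9 kcal/mol barrier at B3LYP-D3(BJ)/def2-SVP in the gas phase, in electronic energy, above the complex of the two partners. Beside it stands a 33.9 kcal/mol barrier at ωB97M-V/def2-TZVP//B3LYP-D3(BJ)/def2-SVP in the gas phase, in electronic energy, above the complex of the two partners. Along the path the bonds change in one stage.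

What do O7-C9 and N2-C1 look like beyond the top? At 50% of the stretch of the path in which the bonds change, the electronic energy at B3LYP-D3(BJ)/def2-SVP in the gas phase is 26.1 kcal/mol above the complex of the two partners, with O7-C9 at 1.93 Å (bond order 0.50), N2-C1 at 1.89 Å (0.60). Note that the point at 50% of that stretch is not the path's end: its energy stands 62.9 kcal/mol above the minimum at the product end of the path. The step as a whole has a -36.8 kcal/mol reaction energy at B3LYP-D3(BJ)/def2-SVP in the gas phase, in electronic energy, between the minima at the two ends of the path.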